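`C[Si](C)(C)C[C:3]#[N+:5][N-:7]/[CH:6]=[C:8](/C)[CH3:4]`

To get from left to right, H4-C4 has to break and H4-C3 has to form: `C[Si](C)(C)C[C:3]#[N+:5][N-:7]/[CH:6]=[C:8](/C)[CH3:4]>>C[Si](C)(C)C/[CH:3]=[N:5]/[N:7]=[CH:6]\[C:8](C)=[CH2:4]`. One hydrogen leaves a methyl carbon and lands on the carbon at the other end of the chain C4, C8, C6, N7, N5, C3.

Now look at what else the drawing asks for. On the left, C3 carries the trimethylsilylmethyl group and a triple bond to N5, with a formal plus on N5 and a formal minus on N7. On the right those charges are gone and N5-C3 is drawn as a double bond. C6-N7 rises to a double bond, C8-C6 drops to a single bond, and C4-C8 rises to a double bond, which leaves a methylene end on C8. The other methyl group on C8 stays a methyl group.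

The step drawn here, read from left to right, is a [1,6] shift of hydrogen from a methyl group, cis to the dipole on the far carbon of the vinyl group, to the nitrile carbon of an N-vinyl nitrile imine, giving an azine. This shift is one of two rival steps of this nitrile imine, and this record does not show it to beat the other, ring closure to a 4H-pyrazole.

What I want from a computation here is a height for this hydrogen move, and some idea of how much that height depends on the method. The saddle point and the minima on both sides were optimised at B3LYP-D3(BJ)/def2-SVP, and every other level in this account is a single point on those geometries. How high is the barrier? How much does the number differ from one level to another? Where does the product land against the reactant? What follows is electronic energy at B3LYP-D3(BJ)/def2-SVP in the gas phase, with each barrier counted from the reactant at its lowest located minimum, wherever nothing else is named.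

Start with the differences, one level at a time. Set against B3LYP-D3(BJ)/def2-SVP, PBE0-D3(BJ)/def2-TZVP//B3LYP-D3(BJ)/def2-SVP moves the barrier, counted from the reactant at its lowest located minimum, by 0.1 kcal/mol: the two values count as about the same; both barriers are in electronic energy in the gas phase. Now the remaining single point. Set against B3LYP-D3(BJ)/def2-SVP, ωB97X-D/def2-SVP//B3LYP-D3(BJ)/def2-SVP moves the barrier, counted from the reactant at its lowest located minimum, by 0.5 kcal/mol: the two values count as about the same; both barriers are in electronic energy in the gas phase.

The heights themselves come next, starting from the geometry's own level. On the geometries optimised at B3LYP-D3(BJ)/def2-SVP, the saddle point's and those of the minima on both sides, the barrier in electronic energy above the reactant at its lowest located minimum in the gas phase comes to 24.1 kcal/mol at B3LYP-D3(BJ)/def2-SVP, 24.0 kcal/mol at PBE0-D3(BJ)/def2-TZVP and 24.6 kcal/mol at ωB97X-D/def2-SVP.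

That leaves the energy of the whole step, from the nitrile imine to the azine, taken through the levels in the same order. For the step as drawn, the calculation gives a -16.1 kcal/mol reaction energy in electronic energy between the reactant and the product, each at its lowest located minimum at B3LYP-D3(BJ)/def2-SVP in the gas phase. The single point at the next level carries a -16.2 kcal/mol reaction energy in electronic energy between the reactant and the product, each at its lowest located minimum at PBE0-D3(BJ)/def2-TZVP//B3LYP-D3(BJ)/def2-SVP in the gas phase. The third level carries a -18.4 kcal/mol reaction energy in electronic energy between the reactant and the product, each at its lowest located minimum at ωB97X-D/def2-SVP//B3LYP-D3(BJ)/def2-SVP in the gas phase.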